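The bonds to be made and broken, labelled in `C[Se@@:1](=[O:6])[CH2:7]/[CH:4]=[CH:8]/C1CC1>>C[Se:1][O:6][C@H:8](C1CC1)[CH:4]=[CH2:7]`, are C8-O6, which forms, and C7-Se1, which breaks. As drawn, from left to right, this step is a [2,3]-sigmatropic rearrangement of an allylic sulfoxide or selenoxide (the Mislow-Evans type). The reactant is an allylic selenoxide: Se1 is drawn as a stereocentre and carries a methyl group, a double bond to O6 and the methylene carbon C7. From C7 the chain runs to C4 and on to C8, with a trans double bond between C4 and C8. C8 bears one hydrogen and a cyclopropyl group. The product is an allylic selenenate ester. Se1 holds its methyl group and O6, and Se1-O6 drops to a single bond. O6 links selenium to C8, now a stereocentre carrying hydrogen, the cyclopropyl group, O6 and C4. C8-C4 drops to a single bond, and C4-C7 rises to a double bond, with C7 as the methylene end of a terminal vinyl group. Electronic energies in the gas phase are used throughout; the geometries come from B3LYP-D3(BJ)/def2-SVP and stay the same at both levels; by reaction energy is meant the difference between the reactant and the product, each at its lowest located minimum. The reaction energy of this step is -15.8 kcal/mol at B3LYP-D3(BJ)/def2-SVP, -13.7 kcal/mol at ωB97M-V/def2-TZVP: a shift of +2.1 kcal/mol. Among the 139 steps counted for this class, the same change of level shifts the reaction energy by +8.8 kcal/mol in the median, by +2.1 kcal/mol to +10.7 kcal/mol in eight of ten; this step is among those counted and lies at the lower end of that span. With a further step of this class in hand, the reaction energy at ωB97M-V/def2-TZVP is estimated as the one at B3LYP-D3(BJ)/def2-SVP plus 8.8 kcal/mol, with a margin of 6.7 kcal/mol (how far the span above reaches from its median); such a margin covers the move from one level to the other and says nothing of the error left at the second. Worked on this step, -15.8 kcal/mol plus 8.8 kcal/mol makes -7.0 kcal/mol; at ωB97M-V/def2-TZVP the calculation gives -13.7 kcal/mol; 6.7 kcal/mol apart, inside the margin.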